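In `O=[N+]([O-])c1cccc([C:7]#[N+:6][S-:4])c1.C[C:5]#[C:9]Br>>C[c:5]1[c:7](-c2cccc([N+](=O)[O-])c2)[n:6][s:4][c:9]1Br`, the bonds that have to be made are C7-C5 and S4-C9. The step drawn here, read from left to right, is a 1,3-dipolar cycloaddition of a nitrile sulfide to an alkyne. The nitrile sulfide on the left carries a benzene ring on C7, and that ring bears a nitro group meta to C7. C7 is triply bonded to N6, which carries a formal positive charge, and N6 is singly bonded to S4, which carries a formal negative charge. The partner is an alkyne with a chain of three carbons. Its C5 and C9 are joined by a triple bond, C5 bears a methyl group, and C9 bears a bromine atom. The product on the right is an isothiazole, a molecule with a five-membered ring of three carbons, one nitrogen and one sulfur. Its ring runs from C5 to C7, on to N6, S4 and C9, and back to C5. C7-N6 is drawn as a triple bond on the left and as a ring bond on the right. C5-C9 is likewise drawn triple on the left and as a ring bond on the right. In the product, C9 carries both the bromine atom and S4, while the methyl-bearing C5 stands next to the aryl-bearing C7. The drawing shows no atom leaving: the atoms of both reactants all stand in the single product. By reaction energy is meant the difference between the separate, relaxed molecules of the two sides; one set of geometries, optimised at B3LYP-D3(BJ)/def2-SVP, serves both levels; the energies are electronic, in the gas phase. This step's reaction energy is -82.5 kcal/mol at M06-2X/def2-TZVP and -90.2 kcal/mol at ωB97M-V/def2-TZVP, a shift of -7.7 kcal/mol. In this class, with 396 steps counted, the median shift is -6.8 kcal/mol, with eight of ten between -7.8 kcal/mol and -5.9 kcal/mol; this step is among those counted and lies inside that span. With a further step of this class in hand, take 6.8 kcal/mol off its reaction energy at M06-2X/def2-TZVP to estimate the one at ωB97M-V/def2-TZVP, give or take 1.0 kcal/mol, that span's farthest reach from its median; such a margin covers the move from one level to the other and says nothing of the error left at the second. Applied to this step, the rule turns -82.5 kcal/mol into -89.3 kcal/mol (less 6.8 kcal/mol); at ωB97M-V/def2-TZVP the calculation gives -90.2 kcal/mol, 0.9 kcal/mol away, inside the margin.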